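What a forecaster could see here was the reaction as drawn, `COC(=O)[c:4]1c(=O)o[cH:5][cH:3][cH:1]1.C[CH:9]=[CH2:2]>>COC(=O)[C@:4]12C(=O)O[C@H:5]([CH:3]=[CH:1]1)[CH2:2][C@@H:9]2C`, together with the bonds that change; what stayed out of view was every number of the calculation. The step drawn here, read from left to right, is a Diels-Alder reaction of a 2-pyrone with an alkene. Partner A is `COC(=O)[c:4]1[cH:1][cH:3][cH:5]oc1=O`, which bears C1, C3, C4 and C5, and partner B is `[CH2:2]=[CH:9]C`, which bears C2 and C9. Partner A has a six-membered ring holding one oxygen atom. In that ring, C4 carries the ester group and is bonded to the lactone carbonyl carbon, while C5 is bonded to the ring oxygen. C1 and C3 lie between these two carbons. In partner B, C9 carries the methyl group and C2 is the methylene end. Two bonds form, C4-C9 and C5-C2, and the product is a bicyclic lactone with the ester group on C4 and the methyl group on C9. C1-C3 rises to a double bond, and C4-C1, C3-C5 and C9-C2 drop to single bonds.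

The forecaster reasoned that the ester group and the lactone carbonyl would make the ring electron-poor, and that propene would donate into its low-lying empty orbital. The forecaster expected this orbital to be concentrated on C5, and expected the donating orbital of propene to be largest on C2. The forecaster inferred that C5-C2 would be the tighter contact at the transition state. The forecaster argued that the substituents on C4 and C9 would keep C4-C9 the looser contact. The forecaster judged propene to be a poor partner with no strong activating group. The forecaster reasoned that the ring would have to give up part of its delocalization, and that the ester group should help only slightly. The forecaster concluded that the transition state would be central.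

The calculation locates a saddle point with a single imaginary frequency of 501i cm-1. On the side of the ester group, the optimised structure has C4-C9 at 2.39 Å at the transition state. The forecast of 2.60 Å for C4-C9 came out 0.21 Å too long. On the side of the ring oxygen, the same structure has C5-C2 at 2.06 Å. The forecast of 2.15 Å for C5-C2 came out 0.09 Å too long, which counts as a hit. For comparison, the new bonds stand at C4-C9 at 1.58 Å at the product end of the path and C5-C2 at 1.54 Å.

How far have the bonds come at the saddle point? The bond orders are of Wiberg's kind, in the IAO basis and the charges are IAO charges, at B3LYP-D3(BJ)/def2-SVP. The new contacts show C4-C9 with a bond order of 0.29 at the transition state and C5-C2 with a bond order of 0.46. Within partner A, the computed structure has C1-C3 with a bond order of 1.52, C4-C1 with a bond order of 1.32 and C3-C5 with a bond order of 1.29. Partner B contributes C9-C2 with a bond order of 1.47. Measured against the whole path, C4-C9 has made 31% of its change in bond order, and C5-C2 has made 46% of its change in bond order. The two forming bonds have made 39% of their change in bond order on average. The blind forecast that the transition state would be central does not hold: the transition state is early.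

The frontier orbitals of the separated partners come next: the gap from the HOMO of partner B to the LUMO of partner A at B3LYP-D3(BJ)/def2-SVP, 4.6 eV, is smaller than the gap from the HOMO of partner A to the LUMO of partner B at B3LYP-D3(BJ)/def2-SVP, 7.4 eV. Charge moves as well: partner B has given up 0.12 e of charge at the transition state, and partner A has taken up 0.12 e of charge at the transition state.

The energies remain. What follows is electronic energy at ωB97M-V/def2-TZVP on geometries from B3LYP-D3(BJ)/def2-SVP in the gas phase, with each barrier counted from the separated molecules, wherever nothing else is named. Bringing each partner into its saddle-point shape has a cost, and the electronic distortion energy of partner A at B3LYP-D3(BJ)/def2-SVP in the gas phase, 22.9 kcal/mol, is larger than that of partner B, 11.2 kcal/mol. Opposite this cost stands an electronic interaction energy of -20.7 kcal/mol between the two distorted partners at the transition state at B3LYP-D3(BJ)/def2-SVP in the gas phase. Across the whole step, the calculation arrives at a -32.5 kcal/mol reaction energy between the separate, relaxed molecules of the two sides, in electronic energy at ωB97M-V/def2-TZVP//B3LYP-D3(BJ)/def2-SVP in the gas phase. For the climb itself, one figure is a barrier that comes to 13.5 kcal/mol above the separated molecules, in electronic energy at B3LYP-D3(BJ)/def2-SVP in the gas phase. The second figure is a barrier that comes to 17.4 kcal/mol above the separated molecules, in electronic energy at ωB97M-V/def2-TZVP//B3LYP-D3(BJ)/def2-SVP in the gas phase. The blind forecast of 25.0 kcal/mol for the barrier in electronic energy above the separated molecules at ωB97M-V/def2-TZVP//B3LYP-D3(BJ)/def2-SVP in the gas phase came out 7.6 kcal/mol too high.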